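In the step `COC(=O)[C@:8]12C[C@](C)(SC)[C@H:4]([CH:2]=[N:9]1)[N:1]=[N:7]2>>COC(=O)[C:8]1=[N:9][CH:2]=[CH:4][C@@](C)(SC)C1.[N:1]#[N:7]`, which bonds are gone on the product side, which change their drawn order, and what sits at the reacting atoms?

C8 carries the ester group, joined through its carbonyl carbon, and a methylene group; it is also bonded to N7 and N9. C4 carries one hydrogen and is bonded to C2, to N1 and to a ring carbon that bears a methyl group and a methylthio group. That ring carbon is bonded to the methylene group, and these two carbons make up a bridge between C8 and C4. C2 carries one hydrogen.

As drawn, from left to right, this step is a retro-Diels-Alder loss of dinitrogen from the bicyclic adduct of an azine and an alkene.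

The reactant `COC(=O)[C@:8]12C[C@](C)(SC)[C@H:4]([CH:2]=[N:9]1)[N:1]=[N:7]2` is that adduct: C8 and C4 are the two bridgehead carbons, linked by three bridges of two atoms each. A double bond joins N1 and N7 in one of the other two bridges, and a double bond joins C2 and N9 in the remaining one. The product side holds two molecules. The smaller one, `[N:1]#[N:7]`, is dinitrogen, made up of N1 and N7. The other, `COC(=O)C1=NC=C[C@@](C)(SC)C1`, is a six-membered ring with one nitrogen atom in it.

Two bonds break, C8-N7 and N1-C4, and no new pair of atoms is joined. N7-N1, a double bond in the reactant, is the triple bond of dinitrogen on the product side. C8-N9 and C4-C2 each rise to a double bond, and C2-N9 drops to a single bond.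

By reaction energy is meant the difference between the separate, relaxed molecules of the two sides; one set of geometries, optimised at B3LYP-D3(BJ)/def2-SVP, serves both levels; electronic energies in the gas phase are used throughout. The reaction energy of this step is -38.4 kcal/mol at B3LYP-D3(BJ)/def2-SVP, -44.0 kcal/mol at B3LYP-D3(BJ)/def2-TZVP: a shift of -5.6 kcal/mol. Over 538 counted steps of this class, the median shift is -5.9 kcal/mol, with eight of ten between -6.4 kcal/mol and -5.3 kcal/mol; among those counted, this step lies inside that span. For a further step in this class, the class's rule gives its reaction energy at B3LYP-D3(BJ)/def2-TZVP as the one at B3LYP-D3(BJ)/def2-SVP less 5.9 kcal/mol, allowing 0.6 kcal/mol (how far the span above reaches from its median); it is the shift's spread that the margin measures: how near either level comes to the true value is another matter. This step by the rule: -38.4 kcal/mol less 5.9 kcal/mol comes to -44.3 kcal/mol; at B3LYP-D3(BJ)/def2-TZVP the calculation gives -44.0 kcal/mol; the difference, 0.3 kcal/mol, is inside the margin.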